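`C/[N+:5]([CH2-:7])=[CH:6]/C#N.C/[CH:4]=[CH:3]/[N+](=O)[O-]>>C[N:5]1[CH2:7][C@@H:4](C)[C@H:3]([N+](=O)[O-])[C@@H:6]1C#N`

`C/[N+:5]([CH2-:7])=[CH:6]/C#N.C/[CH:4]=[CH:3]/C#N>>C[N:5]1[CH2:7][C@H:4](C)[C@@H:3](C#N)[C@H:6]1C#N`

As drawn, from left to right, either reaction is a 1,3-dipolar cycloaddition of an azomethine ylide to an alkene.

The one change between the two structures lies on the alkene: the group on C3 is a nitro group in the nitro member and a cyano group in the cyano member. The ylide is the same molecule in both. Its middle atom is N5, which bears a methyl group and the formal positive charge. One end is the methylene carbon C7, which carries the formal negative charge. The other end is C6, joined to N5 by a double bond as drawn and bearing a cyano group of its own. The alkene has its double bond between C3 and C4, and C4 bears a methyl group. In both reactions two bonds form, C6-C3 and C7-C4, and no bond breaks. C3-C4 drops to a single bond, and so does N5-C6. The changed group stands directly on a reacting atom, for C3 is one end of the new bond C6-C3. Each product is a saturated five-membered ring of N5, C7, C4, C3 and C6. It keeps the methyl group on N5, the cyano group on C6 and the methyl group on C4, and on C3 it holds the nitro group in the nitro member and the cyano group in the cyano member.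

Two barriers that lie 1.0 kcal/mol or less apart count as too close to call; both members' barriers are counted from the separated molecules; every barrier below is an electronic energy in the gas phase; each structure is the one optimised at B3LYP-D3(BJ)/def2-SVP, whatever the level of its energy. Each member's transition state is the exo one; the endo paths are not compared here. At M06-2X/def2-TZVP one finds a barrier of 2.1 kcal/mol for the nitro member and of 4.9 kcal/mol for the cyano member; between the two lies a gap of 2.8 kcal/mol, the nitro member being the lower. At ωB97M-V/def2-TZVP, the nitro member has a barrier of 2.7 kcal/mol and the cyano member one of 5.2 kcal/mol; the nitro member's is the lower by 2.5 kcal/mol. The nitro member's barrier moves by +0.6 kcal/mol from M06-2X/def2-TZVP to ωB97M-V/def2-TZVP, the cyano member's by +0.3 kcal/mol; the cyano member's barrier less the nitro member's makes a gap of +2.8 kcal/mol before the change and of +2.5 kcal/mol after, a move of 0.3 kcal/mol. Among 93 counted pairs that 110 reactions of the class form, by size, the median move is 0.2 kcal/mol for a barrier and 0.2 kcal/mol for a gap, and eight gaps of ten move by 0.4 kcal/mol or less; where the gap is called at M06-2X/def2-TZVP, in 60 pairs, the order holds at ωB97M-V/def2-TZVP in 56, turns in none and is too close to call in 4; this pair is among those counted. Where a further pair of the class comes in, the gap at ωB97M-V/def2-TZVP is estimated as the gap at M06-2X/def2-TZVP, plus or minus 0.4 kcal/mol in eight cases of ten; against a gap's 0.2 kcal/mol, a barrier's own median move is 0.2 kcal/mol: no more; what is counted is how the change of level carries through a pair, not the error of either level. This pair's own move of the gap, 0.3 kcal/mol, lies within the 0.4 kcal/mol of eight in ten; the order of the two holds, with the nitro member the lower at M06-2X/def2-TZVP as at ωB97M-V/def2-TZVP.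

How often such an estimate holds was counted on some computed cases of the class; for further cases it may hold less often.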